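`CC(=O)[N-:5][N+:6](C)=[CH2:7].C[C:1]#[C:3]c1ccoc1`

The question is what the group on C3 does to the barrier of this cycloaddition when a 3-furyl ring stands there in one reaction and a cyanomethyl group in the other.

In the 3-furyl member the alkyne `C[C:1]#[C:3]c1ccoc1` has a methyl group on C1 and the ring bonded directly to C3. The 3-furyl group is a five-membered ring with one oxygen. In the cyanomethyl member the alkyne is `C[C:1]#[C:3]CC#N`, and a methylene carbon stands between C3 and the cyano group. The other reactant is the same in both: `CC(=O)[N-:5][N+:6](C)=[CH2:7]` carries an acetyl group on N5 and a methyl group on N6, and C7 is a methylene end. The reaction as drawn for the 3-furyl member is `CC(=O)[N-:5][N+:6](C)=[CH2:7].C[C:1]#[C:3]c1ccoc1>>CC(=O)[N:5]1[N:6](C)[CH2:7][C:3](c2ccoc2)=[C:1]1C`. Two bonds form, C7-C3 and N5-C1, the C1-C3 triple bond becomes a double bond, and C7-N6 drops to a single bond. The product `CC(=O)N1C(C)=C(c2ccoc2)CN1C` has a five-membered ring with two adjacent nitrogens. The one change therefore sits on an atom that gains a bond.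

The forecaster reasoned that the 3-furyl ring would extend the pi system of the triple bond and raise its occupied frontier orbital. That ring should also delocalize the partial positive or radical-like character developing at C3 as C7 approaches. Bending the alkyne should cost somewhat less beside it. The forecaster assumed that the cyanomethyl group would offer no conjugation with the triple bond and would slightly lower the occupied orbital. The forecaster expected the 3-furyl member to have the lower barrier and guessed a size for the gap.

What follows is electronic energy at ωB97M-V/def2-TZVP on geometries from B3LYP-D3(BJ)/def2-SVP in the gas phase, with each barrier counted from the separated molecules, wherever nothing else is named. On the direction of the effect, the blind forecast that the 3-furyl member would have the lower barrier does not hold: the barrier in electronic energy above the separated molecules at ωB97M-V/def2-TZVP//B3LYP-D3(BJ)/def2-SVP in the gas phase for the 3-furyl member, 15.3 kcal/mol, is higher than that for the cyanomethyl member, 13.7 kcal/mol. The blind forecast of 2.0 kcal/mol for the gap by which the 3-furyl member would lie below the other, both barriers taken in electronic energy above the separated molecules at ωB97M-V/def2-TZVP//B3LYP-D3(BJ)/def2-SVP in the gas phase, came out 3.6 kcal/mol too large. As one direct difference, the barrier in electronic energy above the separated molecules at ωB97M-V/def2-TZVP//B3LYP-D3(BJ)/def2-SVP in the gas phase of the 3-furyl member lies 1.6 kcal/mol above that of the cyanomethyl member.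

Now the two transition states. By bond order is meant the Wiberg bond order in the IAO basis, by charge the IAO charge, at B3LYP-D3(BJ)/def2-SVP. The transition state is early in both members. The group stands on C3. The bond to ask about next is C7-C3, then N5-C1. For these two bonds and the four atoms at their ends, the two members are about the same in the share of its change in bond order that C7-C3 has made, the share of its change in bond order that N5-C1 has made, the charge on C7, the charge on N5, the charge on C3 and the charge on C1, all at the transition state.

Where the step ends, the reaction energy in electronic energy between the separate, relaxed molecules of the two sides at ωB97M-V/def2-TZVP//B3LYP-D3(BJ)/def2-SVP in the gas phase for the cyanomethyl member, -64.6 kcal/mol, is lower than that for the 3-furyl member, -62.3 kcal/mol. A second pair of barriers closes the answer: the barrier in electronic energy above the separated molecules at B3LYP-D3(BJ)/def2-SVP in the gas phase for the 3-furyl member, 10.7 kcal/mol, is higher than that for the cyanomethyl member, 8.1 kcal/mol.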